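The forecaster could see the drawn reactant `C[N:8]([N:9]=[C:7]=N)[NH:4]C`, the drawn product `[H]/N=[C:7](/[N:9]=[N:8]/C)[NH:4]C`, the list of bonds that change, and the method to be used. It saw no geometry of the saddle point and no energy at all.

What anyone can read off the drawings is this. In the reactant, N4 is the nitrogen of a methylamino group and is bonded to N8, which also bears a methyl group. N8 is bonded to N9, and N9 is double-bonded to C7, the middle carbon of a cumulated unit whose other end is a terminal nitrogen. In the product, N4 is bonded to C7. So N4-N8 breaks and N4-C7 forms. In the drawings C7-N9 drops to a single bond and N9-N8 rises to a double bond. The four atoms N4, N8, N9 and C7 make up a ring of four atoms at the transition state.

The forecaster reasoned that N4 has a lone pair to offer and that C7 would accept an amine nitrogen readily. It expected the new bond to C7 to begin forming before the nitrogen-nitrogen bond had stretched by much. The forecaster thought that the loss of a weak nitrogen-nitrogen single bond would be repaid by a nitrogen-nitrogen double bond and a conjugated product. It argued that the small ring would force both partial bonds to be fairly long, and that this would keep the barrier up. The forecaster judged that the two methyl groups would add only mild donation. Weighing the cost of the four-membered ring against the pull of C7 and the stability of the product, the forecaster concluded that the transition state would be central.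

Now to the geometry of the saddle point, where the calculation gives N4-N8 at 1.80 Å and N4-C7 at 1.56 Å at the transition state. A word on the electronic measures: the charges are IAO charges and the bond orders are of Wiberg's kind, in the IAO basis, at B3LYP-D3(BJ)/def2-SVP on the data set's geometries. For the two bonds made and broken the calculation gives a bond order of 0.65 for N4-N8 at the transition state and a bond order of 0.80 for N4-C7. For the two bonds on the other side of the ring it gives a bond order of 1.35 for C7-N9 and a bond order of 1.20 for N9-N8. On how far each has come: N4-N8 stands at 37% of its change in bond order, and N4-C7 stands at 70% of its change in bond order. On the two side by side: at the transition state, N4-N8 is less advanced than N4-C7. Over both: the two forming and breaking bonds have made 54% of their change in bond order on average at the transition state. The charges show N4 with a charge of -0.19 e, C7 with a charge of 0.31 e and N8 with a charge of -0.03 e.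

The next question is how high the saddle point stands, and here a convention is needed: unless something else is named, an energy here is an electronic energy at B3LYP-D3/TZVP in the gas phase, and a barrier is counted from the reactant as the data set optimised it on its own. Bond orders and charges are ours, at B3LYP-D3(BJ)/def2-SVP on the geometries of the RGD1 data set; the energies are that set's own, at B3LYP-D3/TZVP; the set assigned the saddle point to this reaction with a trained classifier, and it reports no path followed from it at a DFT level. The data set lists this step in the opposite direction: the side told here as the reactant is the one that it lists as the product, and the barrier told here is counted from the data set's own energies of the saddle point and of that side.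

For the shift of N4 the calculation gives a barrier in electronic energy at B3LYP-D3/TZVP in the gas phase (above the reactant as the data set optimised it on its own) that comes to 40.3 kcal/mol. Between the two sides it gives a reaction energy in electronic energy at B3LYP-D3/TZVP in the gas phase (between the molecules of the two sides, each as the data set optimised it on its own) that comes to -31.5 kcal/mol. For the way back it gives a reverse barrier in electronic energy at B3LYP-D3/TZVP in the gas phase (above the product as the data set optimised it on its own) that comes to 71.8 kcal/mol.

That leaves the verdicts, item by item. On the barrier: the blind forecast of 37.0 kcal/mol for the barrier in electronic energy at B3LYP-D3/TZVP in the gas phase (above the reactant as the data set optimised it on its own) was 3.3 kcal/mol too low. On the breaking bond: the blind forecast of 1.70 Å for N4-N8 at the transition state was 0.10 Å too short, which counts as a hit. On the forming bond: the forecast of 1.85 Å for N4-C7 was 0.29 Å too long. On the position of the saddle point: the blind forecast that the transition state would be central holds: the saddle point is central.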